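`CN(C)C(=O)[CH:3]=[N+:9]=[N-:1].C[C:2]#[C:4]Br`

Student: When the diazo amide meets the bromoalkyne, what happens to the bonds on the way to the ring, and how high is the climb?

Start with the bonds. C3-C2 forms and N1-C4 forms; nothing in the drawn structures breaks outright. The bonds inside the two partners pay for this: C2-C4 drops to a double bond, and C3-N9 drops to a single bond. The diazo compound is `CN(C)C(=O)[CH:3]=[N+:9]=[N-:1]`. Its C3 carries one hydrogen and the dimethylamide carbonyl group, N9 is the central nitrogen with the positive formal charge, and N1 is the terminal nitrogen with the negative one. The alkyne is `C[C:2]#[C:4]Br`, where C2 bears the methyl group and C4 bears the bromine. The product is `CN(C)C(=O)[C@H:3]1[N:9]=[N:1][C:4](Br)=[C:2]1C`. In it the carbon with the amide group is joined to the carbon with the methyl group, and the terminal nitrogen is joined to the carbon with the bromine. The three atoms of one partner and the two of the other close a five-membered ring, and at the transition state the reacting atoms form a ring of five atoms, with the amide carbonyl group s-trans to the reacting C3-N9 double bond.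

That leaves questions which the drawings do not settle. How high is the barrier? Where on the path does the transition state lie? Does the bonding change in one go or in separate phases?

Two conventions are needed to follow the path. For the energies, barriers are counted from the complex of the two partners; unless something else is named they are given in electronic energy, in the gas phase, at B3LYP-D3(BJ)/def2-SVP. For the bonding, bond orders are Wiberg bond orders in the IAO basis and charges are IAO charges.

Now walk from the reactant end. Look at the two gaps that have to close, the one from C3 to C2 and the one from N1 to C4, and at the energy that goes with them: at 25% of the stretch of the path in which the bonds change the electronic energy at B3LYP-D3(BJ)/def2-SVP in the gas phase is 23.7 kcal/mol above the complex of the two partners, with C3-C2 at 2.43 Å (bond order 0.20), N1-C4 at 2.29 Å (0.20).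

The top of the path is the next thing to find. In the calculation, the transition state comes at 31% of the stretch of the path in which the bonds change, and judged by how far the bond changes have come, the transition state is early. The energy at that top is a barrier in electronic energy above the complex of the two partners at B3LYP-D3(BJ)/def2-SVP in the gas phase that comes to 24.3 kcal/mol. A single-point energy on the same geometry yields a barrier in electronic energy above the complex of the two partners at ωB97M-V/def2-TZVP//B3LYP-D3(BJ)/def2-SVP in the gas phase that comes to 26.7 kcal/mol.

On the question of phases, along the path the bonds change in one stage. The midpoints of the two new bonds are located as follows: C3-C2 is half changed at 49% of the stretch of the path in which the bonds change, and N1-C4 is half changed at 53% of that stretch.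

What remains is the product end. Look again at the same two distances, now inside a closed ring, and at where the energy stands relative to the starting complex: at 96% of the stretch of the path in which the bonds change the electronic energy at B3LYP-D3(BJ)/def2-SVP in the gas phase is 29.5 kcal/mol below the complex of the two partners, with C3-C2 at 1.60 Å (bond order 0.94), N1-C4 at 1.54 Å (1.01).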